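Which bonds have to be made and which broken, between which labelled atoms, is read from the reaction as drawn: `[CH2:8]=[S+:2][O-:3].O=C/[CH:5]=[CH:9]/c1ccco1>>O=C[C@H:5]1[O:3][S:2][CH2:8][C@@H:9]1c1ccco1`. As drawn, from left to right, this step is a 1,3-dipolar cycloaddition of a sulfine (a thiocarbonyl oxide) to an alkene. The new bonds on the product side are C8-C9 and O3-C5. The carbon-sulfur double bond C8-S2 drops to a single bond, and the alkene bond C9-C5 drops to a single bond; the drawing marks no bond as broken outright. Two molecules stand on the left. The sulfine carries a positive formal charge on S2 and a negative one on O3, and C8 is a methylene end with two hydrogens. The alkene partner is an unsaturated aldehyde, drawn trans: C5 bears the formyl group and one hydrogen, and C9 bears one hydrogen and a furyl group, joined through the ring carbon next to the furan oxygen. One molecule stands on the right, a saturated five-membered ring of C5, O3, S2, C8 and C9, drawn with no formal charges. In this ring O3 links C5 to S2, and C8 links S2 to C9. C5 and C9 are drawn as stereocentres there, C5 with the formyl group and C9 with the furyl group.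

Only the level of the energy changes: the geometries are those of B3LYP-D3(BJ)/def2-SVP; all energies are electronic energies in the gas phase; a reaction energy is the difference between the separate, relaxed molecules of the two sides. The reaction energy of this step is -26.9 kcal/mol at B3LYP/def2-SVP, -35.2 kcal/mol at B3LYP-D3(BJ)/def2-SVP: the reaction energy shifts by -8.3 kcal/mol. Over 512 counted steps of this class, the median shift is -9.6 kcal/mol, with eight of ten between -11.6 kcal/mol and -7.4 kcal/mol; this step, one of those counted, lies inside that span. With a further step of this class in hand, its reaction energy at B3LYP/def2-SVP less 9.6 kcal/mol stands for the one at B3LYP-D3(BJ)/def2-SVP, give or take 2.2 kcal/mol (how far the span above reaches from its median); it is the shift's spread that the margin measures: how near either level comes to the true value is another matter. On this step: -26.9 kcal/mol less 9.6 kcal/mol gives -36.5 kcal/mol; the value computed at B3LYP-D3(BJ)/def2-SVP is -35.2 kcal/mol; the difference, 1.3 kcal/mol, is inside the margin. A basis as small as def2-SVP describes oxidised sulfur poorly. B3LYP-D3(BJ)/def2-SVP puts this step's reaction energy too low: on the same geometries ωB97M-V/def2-TZVP gives -29.0 kcal/mol.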